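The forecaster thought at once of a swap of groups between two carbon atoms. Let us put the structures up so we can see what it was looking at. On the left we have `C[C:8](=O)[OH:9]` and `[H]/N=[CH:3]/[NH2:1]`, on the right `C[C:8](=O)[NH2:1]` and `[H]/N=[CH:3]/[OH:9]`. In the acid, C8 carries the hydroxyl oxygen O9; in its partner, C3 carries the amino nitrogen N1. Four bonds change between the two drawings. C8-N1 forms and O9-C3 forms. C8-O9 breaks and N1-C3 breaks. The four reacting atoms close a ring of four at the saddle point, and no hydrogen changes its place between the drawings.

Now the reasoning. The forecaster argued that an exchange of this kind on carbon should be costly. It reasoned that both carbons are trigonal and could take up some electron density from the incoming atom, and it expected only a small relief from that. The forecaster held that neither oxygen nor nitrogen should leave easily as a neutral, unprotonated group. It also reasoned that the ring would set the entering and leaving atoms at roughly right angles on each carbon, and it mistakenly took a collinear arrangement to be the easier one; that holds at a saturated carbon, but trigonal carbons like these are normally attacked on the π face. On the barrier, the forecaster concluded that it should be very high.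

For the look of the saddle point, the forecaster assumed that the two sides would be close in energy and that the exchange would be nearly symmetric. From that the forecaster inferred that the transition state should be central. Both breaking bonds were expected to be stretched beyond their normal lengths yet still held. The forecaster guessed that C8-O9 would be the shorter of the two, since it reasoned that oxygen is the smaller atom and that its bond to carbon would be the shorter one in the reactant.

We turn to the geometry. At the saddle point the calculation gives C8-N1 at 1.56 Å and O9-C3 at 1.76 Å and C8-O9 at 2.09 Å and N1-C3 at 1.53 Å at the transition state. For how much bonding stands behind these distances we need a definition: the bond orders are of Wiberg's kind, in the IAO basis and the charges are IAO charges, at B3LYP-D3(BJ)/def2-SVP on the data set's geometries. Among the breaking bonds, the bond order of C8-O9 at the transition state, 0.24, is smaller than that of N1-C3, 0.82. Among the forming bonds, the bond order of O9-C3 at the transition state, 0.49, is smaller than that of C8-N1, 0.79. Each bond also has its share of change between the reactant and product pictures: C8-O9 stands at 79% of its change in bond order at the transition state, and N1-C3 stands at 33% of its change in bond order. For the ring as a whole, on average the four forming and breaking bonds stand at 55% of their change in bond order.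

Next we ask how high this ring of four atoms stands, and we fix the convention: barriers are counted from the separate reactants, each as the data set optimised it on its own; unless something else is named they are given in electronic energy, in the gas phase, at B3LYP-D3/TZVP. The energies are the RGD1 data set's own, at B3LYP-D3/TZVP; the set assigned the saddle point to this reaction with a trained classifier and reports no path followed from it at a DFT level; bond orders and charges are ours, at B3LYP-D3(BJ)/def2-SVP on the data set's geometries. For the forward direction the calculation gives a 51.2 kcal/mol barrier in electronic energy at B3LYP-D3/TZVP in the gas phase (above the separate reactants, each as the data set optimised it on its own). Between the two sides it gives a reaction energy of -3.1 kcal/mol in electronic energy at B3LYP-D3/TZVP in the gas phase (between the molecules of the two sides, each as the data set optimised it on its own). For the way back it gives a 54.4 kcal/mol reverse barrier in electronic energy at B3LYP-D3/TZVP in the gas phase (above the separate products, each as the data set optimised it on its own).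

Now we go through the guesses one by one. On the height: the blind forecast of 60.0 kcal/mol for the barrier in electronic energy at B3LYP-D3/TZVP in the gas phase (above the separate reactants, each as the data set optimised it on its own) came out 8.8 kcal/mol too high. On where the saddle point lies between the two sides: the blind forecast that the transition state would be central holds: the saddle point is central. On the breaking bond to oxygen: the blind forecast of 1.85 Å for C8-O9 at the transition state came out 0.24 Å too short. On the breaking bond to nitrogen: the forecast of 1.92 Å for N1-C3 came out 0.39 Å too long. A second calculation, at the more reliable ωB97M-V/def2-TZVP//B3LYP-D3(BJ)/def2-SVP and with each molecule at its lowest located minimum, gives this step a forward barrier of 60.0 kcal/mol and a reaction energy of +1.3 kcal/mol.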